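`CC[C:9]#[N+:4][CH2-:6].C[C:1]#[CH:3]`

Notes to self on this step. Start with the groups. On the first partner an ethyl group sits on C9, next to N4, which carries the formal positive charge. On the far side of N4 is C6, a bare methylene with the formal negative charge. On the second partner a methyl group sits on C1, and C3 is the alkyne end that carries a hydrogen. So the two alkyl groups sit on C9 and C1, the pair of atoms that get joined.

The reaction as drawn: `CC[C:9]#[N+:4][CH2-:6].C[C:1]#[CH:3]>>CC[C:9]1=[N:4][CH2:6][CH:3]=[C:1]1C`.

As drawn, from left to right, this step is a 1,3-dipolar cycloaddition of a nitrile ylide to an alkyne.

C9-C1 forms and C6-C3 forms. The product has a five-membered ring. In it C9 is doubly bound to N4, C6 is a ring methylene, and C3 and C1 share the ring double bond.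

The forecaster reasoned that nitrile ylides were among the most reactive dipoles. It reasoned that the occupied frontier orbital of the dipole lay very high in energy. The forecaster judged the alkyne to be a weak acceptor. From the small gap one would expect an easy addition with a low electronic barrier. For the energy of the whole step the forecaster reasoned that two pi bonds were traded for two sigma bonds. It reasoned that the charge separation of the ylide was quenched as well. The reaction energy should therefore be strongly negative.

Now the energies. The setting, unless another is named: electronic energy, ωB97M-V/def2-TZVP//B3LYP-D3(BJ)/def2-SVP, the gas phase, with a barrier measured from the separated molecules.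

The climb to the saddle point comes to a barrier of 9.3 kcal/mol at ωB97M-V/def2-TZVP//B3LYP-D3(BJ)/def2-SVP in the gas phase, in electronic energy, above the separated molecules.

The blind forecast of 6.0 kcal/mol for the barrier in electronic energy above the separated molecules at ωB97M-V/def2-TZVP//B3LYP-D3(BJ)/def2-SVP in the gas phase proved 3.3 kcal/mol too low.

Now the same saddle point in the other kinds of energy. Zero-point energy comes next, with a barrier of 10.3 kcal/mol at ωB97M-V/def2-TZVP//B3LYP-D3(BJ)/def2-SVP in the gas phase, in electronic energy with zero-point energy, above the separated molecules. Enthalpy brings a barrier of 9.8 kcal/mol at ωB97M-V/def2-TZVP//B3LYP-D3(BJ)/def2-SVP in the gas phase, in enthalpy, above the separated molecules. Free energy brings a barrier of 20.6 kcal/mol at ωB97M-V/def2-TZVP//B3LYP-D3(BJ)/def2-SVP in the gas phase, in free energy (harmonic, 1 atm), above the separated molecules. Grimme's treatment of the low modes gives a barrier of 21.2 kcal/mol at ωB97M-V/def2-TZVP//B3LYP-D3(BJ)/def2-SVP in the gas phase, in free energy (low modes after Grimme, 1 atm), above the separated molecules.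

For dissolved species the standard state is the unit molar concentration of each species, the reference at which its free energy is counted. On that state the harmonic treatment has a barrier of 18.7 kcal/mol at ωB97M-V/def2-TZVP//B3LYP-D3(BJ)/def2-SVP in the gas phase, in free energy (harmonic, 1 M), above the separated molecules. The low-mode treatment has a barrier of 19.3 kcal/mol at ωB97M-V/def2-TZVP//B3LYP-D3(BJ)/def2-SVP in the gas phase, in free energy (low modes after Grimme, 1 M), above the separated molecules.

Every figure so far starts from the separated molecules. The other zero is the complex of the two partners, and from there the saddle point stands at a barrier of 13.2 kcal/mol at ωB97M-V/def2-TZVP//B3LYP-D3(BJ)/def2-SVP in the gas phase, in electronic energy, above the complex of the two partners. The free-energy counterpart from that complex is a barrier of 14.8 kcal/mol at ωB97M-V/def2-TZVP//B3LYP-D3(BJ)/def2-SVP in the gas phase, in free energy (low modes after Grimme, 1 M), above the complex of the two partners.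

Last, where the step leads.

The path has a reaction energy of -91.8 kcal/mol at ωB97M-V/def2-TZVP//B3LYP-D3(BJ)/def2-SVP in the gas phase, in electronic energy, between the minima at the two ends of the path.

The geometry level gives a reaction energy of -87.5 kcal/mol at B3LYP-D3(BJ)/def2-SVP in the gas phase, in electronic energy, between the minima at the two ends of the path.

The two sides show a reaction energy of -95.8 kcal/mol at ωB97M-V/def2-TZVP//B3LYP-D3(BJ)/def2-SVP in the gas phase, in electronic energy, between the separate, relaxed molecules of the two sides.

The blind forecast of -72.0 kcal/mol for the reaction energy in electronic energy between the separate, relaxed molecules of the two sides at ωB97M-V/def2-TZVP//B3LYP-D3(BJ)/def2-SVP in the gas phase proved 23.8 kcal/mol too high.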